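`Br[C:9]#[N+:5][O-:7].C[C:8](c1ccc(OC(F)(F)F)cc1)=[S:1]`

A bromine atom sits on C9 of the nitrile oxide, and a methyl group and an aryl ring sit on C8 of the thioketone: `Br[C:9]#[N+:5][O-:7].C[C:8](c1ccc(OC(F)(F)F)cc1)=[S:1]>>C[C@:8]1(c2ccc(OC(F)(F)F)cc2)[O:7][N:5]=[C:9](Br)[S:1]1`. The step drawn here, read from left to right, is a 1,3-dipolar cycloaddition of a nitrile oxide to a thiocarbonyl group. The nitrile oxide, `[O-:7][N+:5]#[C:9]Br`, is a chain of four atoms: bromine, C9, N5 and O7. C9 is triply bonded to N5, which bears a formal positive charge, and O7 bears a formal negative charge. The thioketone, `C[C:8](=[S:1])c1ccc(OC(F)(F)F)cc1`, has C8 doubly bonded to S1. The aryl ring on C8 is a benzene ring with a trifluoromethoxy group para to C8. The product, `C[C@:8]1(c2ccc(OC(F)(F)F)cc2)[O:7][N:5]=[C:9](Br)[S:1]1`, holds every atom of both reactants and carries no formal charges. Its five-membered ring runs from C8 through O7, N5, C9 and S1 and closes back on C8. Two bonds are new. C9-S1 joins the carbon of the nitrile oxide to the sulfur of the thioketone, and O7-C8 joins the oxygen of the nitrile oxide to the carbon of the thioketone. S1-C8 drops to a single bond. C9-N5, a triple bond in the reactant, is a double bond in the product. C8 now bears four different groups: O7, S1, the methyl group and the aryl ring. It is drawn as a stereocentre of one configuration. Reaction energies are differences between the separate, relaxed molecules of the two sides; both levels are run on one set of geometries, from B3LYP-D3(BJ)/def2-SVP; the energies are electronic, in the gas phase. At B3LYP-D3(BJ)/def2-SVP this step's reaction energy is -42.1 kcal/mol; at B3LYP-D3(BJ)/def2-TZVP it is -41.1 kcal/mol; that is a shift of +1.0 kcal/mol. For this class (71 counted steps), the same change of level shifts the reaction energy by +2.3 kcal/mol in the median, by +1.0 kcal/mol to +3.2 kcal/mol in eight of ten; among those counted, this step lies at the lower end of that span. On a further step of the class, its reaction energy at B3LYP-D3(BJ)/def2-SVP plus 2.3 kcal/mol stands for the one at B3LYP-D3(BJ)/def2-TZVP, with a margin of 1.3 kcal/mol, as far as that span reaches from the median; it is the shift's spread that the margin measures: how near either level comes to the true value is another matter. This step by the rule: -42.1 kcal/mol plus 2.3 kcal/mol comes to -39.8 kcal/mol; the value computed at B3LYP-D3(BJ)/def2-TZVP is -41.1 kcal/mol, 1.3 kcal/mol away, inside the margin. For steps of this kind the more reliable ωB97M-V/def2-TZVP puts the reaction energy about 10 kcal/mol lower than B3LYP-D3(BJ)/def2-TZVP does, which would make it about -51 kcal/mol for this step.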